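Let us start with the groups that sit on the reacting atoms, and you can read them straight off the reaction as drawn: `CC(=O)[C:8]#[N+:6][O-:2].C[C:3](c1ncco1)=[O:5]>>CC(=O)[C:8]1=[N:6][O:2][C@@:3](C)(c2ncco2)[O:5]1`. The step drawn here, read from left to right, is a 1,3-dipolar cycloaddition of a nitrile oxide to a carbonyl group.

What do you see in the nitrile oxide? It is a short chain. An acetyl group is the one substituent on C8, and C8 is triple-bonded to N6. N6 carries a positive formal charge and is bonded to O2, which carries a negative one. The carbonyl of that acetyl group bears no label and stands unchanged in the product.

And the partner? It is a ketone. Its carbonyl carbon, C3, is double-bonded to O5 and carries two groups: a methyl group and an oxazole ring. That ring has five members, and it is joined to C3 through the ring carbon that lies between the ring's oxygen and its nitrogen. It bears no label either.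

Which bonds change? Two bonds form, each joining one molecule to the other. C8-O5 is a new bond, and O2-C3 is a new bond. Look at the pairing: each new bond links a carbon to an oxygen. C8-N6 drops from a triple to a double bond, and O5-C3 drops to a single bond.

What is new in the product? A five-membered ring runs through C8, N6, O2, C3 and O5, and it has no formal charges. C8 keeps its acetyl group and now bears O5. C3 is a drawn stereocentre, with the methyl group, the oxazole ring and two ring oxygens.

Both barriers are electronic energies in the gas phase, counted from the separated molecules, on geometries from B3LYP-D3(BJ)/def2-SVP. Between M06-2X/def2-TZVP and ωB97M-V/def2-TZVP this step's barrier moves by -3.8 kcal/mol: from 15.5 kcal/mol to 11.7 kcal/mol. That move has a median of -3.3 kcal/mol in its class (42 steps computed alike) and runs from -3.6 kcal/mol to -2.8 kcal/mol in eight of ten: this step lies under the lower end of that span. A next step of this class computed alike: its barrier at M06-2X/def2-TZVP plus the class's median, give or take 0.5 kcal/mol, is what to expect at ωB97M-V/def2-TZVP: it held in eight of ten or more of these steps. This step's own sum, 12.2 kcal/mol, misses its barrier at ωB97M-V/def2-TZVP by 0.5 kcal/mol: within the allowance; the allowance is the longer of the span's two sides, so a step beyond the span's nearer end can still lie within the allowance; taken as it is, the barrier at M06-2X/def2-TZVP misses that at ωB97M-V/def2-TZVP by 3.8 kcal/mol; this step is itself among the 42 steps counted.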